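`CC(C)(C)/[CH:9]=[CH:8]\[CH2:6][N:7]=[N+:4]=[N-:5]>>CC(C)(C)[C@H:9]([CH:8]=[CH2:6])[N:5]=[N+:4]=[N-:7]`

`CCO/[CH:9]=[CH:8]\[CH2:6][N:7]=[N+:4]=[N-:5]>>CCO[C@@H:9]([CH:8]=[CH2:6])[N:5]=[N+:4]=[N-:7]`

The pair shown is made of two reactions of a single class: each time, from left to right as drawn, a [3,3]-sigmatropic shift of an allylic azide (Winstein rearrangement).

Same in both reactions: a chain of three carbons, C9, C8, C6, and an azide of three nitrogens in a row, N7, N4, N5. On the left-hand side of the tert-butyl member and of the ethoxy member, the azide is bonded to C6 through N7, and C9 is an alkene carbon carrying one hydrogen. On the right-hand side, the azide is bonded to C9 through N5, its opposite terminal nitrogen, C6 is a terminal methylene, and C9 bears four different groups. For both members: N5-C9 forms, N7-C6 breaks, C6-C8 rises to a double bond, C8-C9 drops to a single bond. C9 and C6 are the two ends of the carbon chain and N5 and N7 the two ends of the azide, so the new bond joins two ends that are unbonded on the left-hand side. The one changed group sits on C9: a tert-butyl group, attached through its quaternary carbon, in the tert-butyl member, and an ethoxy group, attached through its oxygen, in the ethoxy member. On each side, then, it stands directly on an atom whose bonds change: next to C8 on the left, next to C8 and N5 on the right.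

Both reaction energies are defined alike: the difference between the reactant and the product, each at its lowest located minimum, with the left-hand side subtracted; only the medium changes; the reaction energies stay electronic and at B3LYP-D3(BJ)/def2-SVP; which member has the lower, that is the more negative, reaction energy is said only for differences above 1.0 kcal/mol; structures are not part of the comparison: reactants and products are the gas-phase ones in both media.

For the reaction energy in the gas phase the calculation returns -3.2 kcal/mol for the tert-butyl member and 1.8 kcal/mol for the ethoxy member; the difference comes to 5.0 kcal/mol, and the lower value belongs to the tert-butyl member.

In a conductor-like polarizable continuum model of acetonitrile, -2.9 kcal/mol is computed as the reaction energy of the tert-butyl member, 2.2 kcal/mol as that of the ethoxy member, so that the tert-butyl member lies 5.1 kcal/mol lower.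

The difference, the ethoxy member's reaction energy less the tert-butyl member's, is itself a reaction energy: that of a formal exchange, the ethoxy member's reaction run forwards and the tert-butyl member's run backwards.

As the medium changes, the tert-butyl member's reaction energy shifts by +0.3 kcal/mol, the ethoxy member's by +0.4 kcal/mol; the difference was +5.0 kcal/mol and becomes +5.1 kcal/mol: a change of 0.1 kcal/mol.

For 72 counted pairs from 51 reactions of the class, signs aside, the median is 0.6 kcal/mol for a reaction energy's shift and 0.6 kcal/mol for a difference's change, and 1.5 kcal/mol bounds the change in eight pairs out of ten; 52 pairs can be ranked in the gas phase, and in the conductor-like model of acetonitrile the ranking is unchanged in 50, reversed in none and lost, as too close, in 2; the pairs counted for the class include this pair.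

For one more pair from the class, carry the difference in the gas phase over unchanged; eight times out of ten the difference in the conductor-like model of acetonitrile lies within 1.5 kcal/mol of that; of the 52 ranked pairs the ranking survives in 50; for a single reaction energy the median shift, 0.6 kcal/mol, is not above the 0.6 kcal/mol by which a difference changes; whether the continuum model is right in itself, these counts do not say.

This pair's own difference changes by 0.1 kcal/mol between the two settings, within the rule's 1.5 kcal/mol; the tert-butyl member stays the lower member, in the gas phase and in the conductor-like model of acetonitrile.

How often such an estimate holds was counted on some computed cases of the class; for further cases it may hold less often.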